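Which bonds change when `C[C:1]1=[CH:7][CH2:6][O:2][C:5](=O)[CH2:3]1>>C[C:1]([CH:7]=[CH2:6])=[CH2:3].O=[C:5]=[O:2]` runs, and how high is the barrier?

Start with the reactant, `C[C:1]1=[CH:7][CH2:6][O:2][C:5](=O)[CH2:3]1`, and walk round its ring. C1 carries the methyl group and is joined by a double bond to C7, which bears one hydrogen. C7 is bonded to C6, a methylene carbon, and C6 is bonded to the ring oxygen O2. O2 is bonded to C5, the carbonyl carbon of the ester group. C3, another methylene carbon, links C5 to C1 and closes a ring of six atoms, five carbons and one oxygen. What you have is a cyclic ester with one carbon-carbon double bond in the ring. C3 stands between the carbonyl carbon and the methyl-bearing C1, and C6 stands between C7 and the ring oxygen.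

Now read the right-hand side. There is the diene `[CH2:6]=[CH:7][C:1](=[CH2:3])C`, in which C3, C1, C7 and C6 make up the four-carbon chain, with the methyl group still on C1. Beside it stands carbon dioxide, `O=[C:5]=[O:2]`, which holds C5, O2 and the carbonyl oxygen. The whole ester unit leaves the ring, so two bonds must break: C3-C5 and C6-O2. The remaining changes come from the same comparison of the two sides. C3-C1 rises to a double bond, C7-C6 rises to a double bond, and O2-C5 rises to a double bond, while C1-C7 drops to a single bond. All of this is one step, with one saddle point between the reactant and the two products.

Each number in a solvent rests on single points at the gas-phase geometries, in electronic energy at B3LYP-D3(BJ)/def2-SVP, and is set against the gas phase; the barrier is counted from the minimum at the reactant end of the path; up to 0.5 kcal/mol counts as about the same. For this step the calculation arrives at a barrier of 38.8 kcal/mol in the gas phase. Acetonitrile lowers the barrier by 3.3 kcal/mol in the conductor-like model and lowers it by 2.6 kcal/mol in SMD. Toluene lowers the barrier by 1.7 kcal/mol in the conductor-like model and lowers it by 1.1 kcal/mol in SMD. Of the two solvents in the conductor-like model, acetonitrile gives the lower barrier, by 1.6 kcal/mol. The charges are IAO charges. The labelled atoms are, as drawn, the ring atoms C1, C3, C5, C6, C7 and O2, where C3-C5 and C6-O2 break, C3-C1, C7-C6 and O2-C5 rise to double bonds, and C1-C7 drops to a single bond. Signs aside, the labelled atoms bear 0.29 e more charge at the transition state than at the reactant end of the path. Of every 100 steps computed alike whose labelled atoms bear over 0.10 e more charge, signs aside, at the transition state, acetonitrile in the conductor-like model lowers the barrier in 64, leaves it about the same in 20 and raises it in 16: this step is one of the 64 with the lower barrier; in SMD acetonitrile lowers this step's barrier.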